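The bonds that have to be made and broken are read from the labelled reaction `CC(=O)O[C:3]1=[CH:2][CH:6]=[CH:4][C:9](C)(C)[S:8]1>>CC(=O)O[C:3](/[CH:2]=[CH:6]\[CH:4]=[C:9](C)C)=[S:8]`. The step drawn here, read from left to right, is a six-electron ring opening of a 2H-thiopyran, in which the bond from sulfur to the saturated ring carbon breaks, to an open-chain thiocarbonyl compound with a cis middle double bond. S8-C9 is the one bond that breaks, and no new bond joins two atoms that stand apart in the reactant. The reactant is a six-membered ring of S8, C3, C2, C6, C4 and C9: one sulfur and five carbons. S8 is bonded to C3 and C9. C2-C3 and C4-C6 are the two double bonds of the ring, with the single bond C6-C2 between them. C3 bears an acetoxy group through its oxygen, C9 bears two methyl groups, and C2, C6 and C4 each carry one hydrogen. In the open-chain product, S8-C3 rises to a double bond, which makes S8 a terminal thiocarbonyl sulfur on the carbon with the acetoxy group. C6-C2 rises to a double bond, and C9-C4 rises to a double bond, which ends the chain at the carbon with the two methyl groups. C2-C3 drops to a single bond, and C4-C6 drops to a single bond. Gas phase, electronic energies, barriers from the reactant at its lowest located minimum; the geometries come from B3LYP-D3(BJ)/def2-SVP. Between B3LYP-D3(BJ)/def2-SVP and B3LYP-D3(BJ)/def2-TZVP this step's barrier moves by -0.2 kcal/mol: from 22.2 kcal/mol to 22.0 kcal/mol. Computed alike, 290 steps of its class show a median move of +0.3 kcal/mol; eight of ten of those steps lie between +0.1 kcal/mol and +0.7 kcal/mol: this step lies under the lower end of that span. Little comes from the class's median move, +0.3 kcal/mol, so look to the allowance; the B3LYP-D3(BJ)/def2-TZVP barrier of a next step computed alike is estimated from its B3LYP-D3(BJ)/def2-SVP barrier by adding the class's median, and 0.4 kcal/mol is the allowance: in the class itself that held for eight of ten or more of the steps. Before anything is added, this step's two barriers stand 0.2 kcal/mol apart; the sum with the median is 22.5 kcal/mol, 0.5 kcal/mol the distance left: outside the allowance; on this step the median added makes the miss larger, not smaller. This step is one of the 290 steps counted. B3LYP-D3(BJ)/def2-TZVP puts this step's barrier too low: on the same geometries ωB97M-V/def2-TZVP gives 30.2 kcal/mol.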